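`C[N+:4](=[CH2:1])[N-:2]C(=O)C(F)(F)F.COC(=O)OC[C:5]#[CH:6]>>COC(=O)OC[C:5]1=[CH:6][N:2](C(=O)C(F)(F)F)[N:4](C)[CH2:1]1`

`C[N+:4](=[CH2:1])[N-:2]C(=O)C(F)(F)F.FC(F)(F)OC[C:5]#[CH:6]>>C[N:4]1[CH2:1][C:5](COC(F)(F)F)=[CH:6][N:2]1C(=O)C(F)(F)F`

The two reactions drawn here belong to one class: read from left to right, each is a 1,3-dipolar cycloaddition of an azomethine imine to an alkyne.

What stays the same in both reactions is the azomethine imine `C[N+:4](=[CH2:1])[N-:2]C(=O)C(F)(F)F` and the terminal triple bond that it meets. In the azomethine imine, the methylene carbon C1 is drawn double-bonded to N4, which carries a methyl group and a positive formal charge. N4 is bonded to N2, which carries a negative formal charge and a trifluoroacetyl group. The methoxycarbonyloxy member takes the alkyne `COC(=O)OC[C:5]#[CH:6]`, the trifluoromethoxy member the alkyne `FC(F)(F)OC[C:5]#[CH:6]`. In each alkyne, C5 is the inner carbon of the triple bond and C6 the terminal one, bearing a hydrogen.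

In both members, C1-C5 forms and N2-C6 forms. C1-N4 drops to a single bond, and C5-C6, drawn triple in the alkyne, stands as a double bond in the product. No bond is drawn as breaking outright.

The one group that is changed sits on the unlabelled methylene carbon attached to C5, and it is joined to that carbon through an oxygen. This methylene carbon stands next to C5, an atom that gains a bond, and the changed group lies one atom further off. The products are `COC(=O)OCC1=CN(C(=O)C(F)(F)F)N(C)C1` for the methoxycarbonyloxy member and `CN1CC(COC(F)(F)F)=CN1C(=O)C(F)(F)F` for the trifluoromethoxy member. Each holds a five-membered ring with two adjacent nitrogens and a carbon-carbon double bond.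

Either member's barrier starts from the separated molecules; which barrier is the lower is said only for gaps over 1.0 kcal/mol; both media use one set of geometries, optimised in the gas phase; the numbers compared are electronic energies at B3LYP-D3(BJ)/def2-SVP.

In the gas phase the calculation gives 3.4 kcal/mol for the methoxycarbonyloxy member and 2.9 kcal/mol for the trifluoromethoxy member; with 0.5 kcal/mol between the two, the barriers are too close to call.

In a conductor-like polarizable continuum model of acetonitrile, the methoxycarbonyloxy member has a barrier of 9.5 kcal/mol and the trifluoromethoxy member one of 8.1 kcal/mol, a gap of 1.4 kcal/mol with the trifluoromethoxy member as the lower.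

The methoxycarbonyloxy member's barrier moves by +6.1 kcal/mol from the gas phase to the conductor-like model of acetonitrile, the trifluoromethoxy member's by +5.2 kcal/mol; the gap, the trifluoromethoxy member's barrier less the methoxycarbonyloxy member's, goes from -0.5 kcal/mol to -1.4 kcal/mol: a move of 0.9 kcal/mol.

Across 150 counted pairs of 171 reactions in this class, by size, the median move is 3.3 kcal/mol for a barrier and 0.6 kcal/mol for a gap, and eight gaps of ten move by 1.2 kcal/mol or less; taken over the 104 pairs whose gap is called in the gas phase: the same order in the conductor-like model of acetonitrile in 83, the other order in none, too close to call in 21; this pair is among those counted.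

Should a further pair of this class come up, what the gap is in the gas phase serves as the estimate in the conductor-like model of acetonitrile, and eight of ten stay within 1.2 kcal/mol of that; a single barrier is another matter: its median move, 3.3 kcal/mol, is at least twice the gap's, 0.6 kcal/mol; these numbers are on the change of medium alone, not on how true the continuum model is.

For this pair the gap's move is 0.9 kcal/mol: within the 1.2 kcal/mol that covers eight cases of ten; the order of the two is too close to call in the gas phase and called in the conductor-like model of acetonitrile, with the trifluoromethoxy member the lower.

How often such an estimate holds was counted on some computed cases of the class; for further cases it may hold less often.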